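A: Start from the drawing, `C(C/[CH:7]=[CH:6]/[CH:3]=[CH2:9])C[CH:2]=[CH2:8]`. C7, C6, C3 and C9 make a chain of two double bonds with a methylene end at C9. C7 carries a chain of three saturated carbons, and that chain ends at C2, which is double-bonded to the methylene carbon C8. No other group sits on a reacting atom.

B: Which bonds change on the way to `C1C[C@H:7]2[CH:6]=[CH:3][CH2:9][CH2:8][C@H:2]2C1`?

A: C9-C8 forms and C7-C2 forms. C3-C6 rises to a double bond. C9-C3, C6-C7 and C8-C2 each become single bonds as drawn. The product has a five-membered ring fused to a six-membered one, and the transition state has the cis shape.

B: What would one say about the climb from the structures alone?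

A: The forecaster reasoned that two hydrocarbon partners without any polar substituent should react reluctantly. It thought the chain would keep the alkene close to the diene, but that coiling this chain into a small loop should cost something. For the reaction energy, the forecaster argued that trading two pi bonds for two sigma bonds should release much energy, and it expected the new small ring and its cis fusion to take some of that back.

B: Then fix the convention.

A: Here it is: what follows is electronic energy at ωB97M-V/def2-TZVP on geometries from B3LYP-D3(BJ)/def2-SVP in the gas phase wherever nothing else is named, with each barrier counted from the reactant at its lowest located minimum.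

B: And the height of the saddle point?

A: The calculation finds a barrier of 27.7 kcal/mol in electronic energy above the reactant at its lowest located minimum at ωB97M-V/def2-TZVP//B3LYP-D3(BJ)/def2-SVP in the gas phase. The blind forecast of 25.0 kcal/mol for the barrier in electronic energy above the reactant at its lowest located minimum at ωB97M-V/def2-TZVP//B3LYP-D3(BJ)/def2-SVP in the gas phase was 2.7 kcal/mol too low.

B: What about the other side of the step?

A: On the energy of reaction, the blind forecast of -37.0 kcal/mol for the reaction energy in electronic energy between the separate, relaxed molecules of the two sides at ωB97M-V/def2-TZVP//B3LYP-D3(BJ)/def2-SVP in the gas phase was 0.5 kcal/mol too high, which counts as a hit.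

B: Is the lowest minimum the one starting point available?

A: There is a second. Counting from where the path itself begins yields a barrier of 23.9 kcal/mol in electronic energy above the minimum at the reactant end of the path at ωB97M-V/def2-TZVP//B3LYP-D3(BJ)/def2-SVP in the gas phase.

B: Same geometries, other levels?

A: Side by side, the barrier in electronic energy above the reactant at its lowest located minimum in the gas phase, always with the saddle point and the minima on both sides as optimised at B3LYP-D3(BJ)/def2-SVP, comes to 22.6 kcal/mol at B3LYP-D3(BJ)/def2-SVP, 22.3 kcal/mol at B3LYP-D3(BJ)/6-31G(d), 20.3 kcal/mol at PBE0-D3(BJ)/def2-SVP, 22.1 kcal/mol at PBE0-D3(BJ)/def2-TZVP and 27.7 kcal/mol at ωB97M-V/def2-TZVP. Against the level of the geometry, set against B3LYP-D3(BJ)/def2-SVP, PBE0-D3(BJ)/def2-SVP//B3LYP-D3(BJ)/def2-SVP lowers the barrier, counted from the reactant at its lowest located minimum, by 2.3 kcal/mol, both in electronic energy in the gas phase.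

B: And a medium around the molecule?

A: For acetonitrile, going from the gas phase to the SMD (solvation model based on density) continuum model of acetonitrile at B3LYP-D3(BJ)/def2-SVP, in electronic energy, moves the barrier, counted from the reactant at its lowest located minimum, by 0.3 kcal/mol, which counts as about the same. For toluene, going from the gas phase to the SMD (solvation model based on density) continuum model of toluene at B3LYP-D3(BJ)/def2-SVP, in electronic energy, moves the barrier, counted from the reactant at its lowest located minimum, by 0.1 kcal/mol, which counts as about the same.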